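`C/[N+:2]([CH2-:4])=[CH:8]\C#N.C/[CH:9]=[CH:7]/C#N`

Question: what does exchanging the cyano group on C7 for a nitro group do to the barrier of this cycloaddition, and what does each transition state look like?

Both members use one ylide, `[CH2-:4]/[N+:2](C)=[CH:8]/C#N`, in which N2 carries a methyl group, C4 is a bare methylene end and C8 bears a cyano group. The alkene of the cyano member is `C/[CH:9]=[CH:7]/C#N` and that of the nitro member is `C/[CH:9]=[CH:7]/[N+](=O)[O-]`. In each alkene C9 bears a methyl group and C7 bears the group that varies. The bonds C8-C7 and C4-C9 form, and a five-membered ring results. The varied group thus stands directly on an atom that receives a new bond.

From the structures, the forecaster reasoned that the nitro group would pull electron density out of the alkene more strongly than the cyano group. It reasoned that the empty orbital of the alkene would then lie lower and that its interaction with the filled orbital of the ylide would be stronger. The forecaster expected the oxygen atoms of the nitro group to add an electrostatic attraction to the positively charged framework of the ylide. Some repulsion from the size of the nitro group was expected too, but the forecaster thought that the electronic advantage would prevail. The nitro member should therefore have the lower barrier, by a clear gap.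

A convention comes beforehand: unless something else is named, an energy here is an electronic energy at ωB97M-V/def2-TZVP on geometries from B3LYP-D3(BJ)/def2-SVP in the gas phase, and a barrier is counted from the separated molecules. On the order of the two barriers, the blind forecast that the nitro member would have the lower barrier holds: the barrier in electronic energy above the separated molecules at ωB97M-V/def2-TZVP//B3LYP-D3(BJ)/def2-SVP in the gas phase for the nitro member, -1.9 kcal/mol, is lower than that for the cyano member, 0.9 kcal/mol. The blind forecast of 4.0 kcal/mol for the gap by which the nitro member would lie below the other, both barriers taken in electronic energy above the separated molecules at ωB97M-V/def2-TZVP//B3LYP-D3(BJ)/def2-SVP in the gas phase, came out 1.2 kcal/mol too large, which counts as a hit. In the calculation, the barrier in electronic energy above the separated molecules at ωB97M-V/def2-TZVP//B3LYP-D3(BJ)/def2-SVP in the gas phase of the nitro member lies 2.8 kcal/mol below that of the cyano member.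

Now the two transition states, both endo. For what comes next, the charges are IAO charges and the bond orders are of Wiberg's kind, in the IAO basis, at B3LYP-D3(BJ)/def2-SVP. On the position along the path, the transition state is early in both members. The varied group stands on C7. For that atom, the charge on C7 at the transition state of the nitro member, -0.15 e, is more positive than that at the transition state of the cyano member, -0.23 e. For the two new bonds and the other three reacting carbons, the two members are about the same in the share of its change in bond order that C8-C7 has made, the share of its change in bond order that C4-C9 has made, the charge on C8, the charge on C4 and the charge on C9, all at the transition state. At the end of the step, the reaction energy in electronic energy between the separate, relaxed molecules of the two sides at ωB97M-V/def2-TZVP//B3LYP-D3(BJ)/def2-SVP in the gas phase for the nitro member, -61.9 kcal/mol, is lower than that for the cyano member, -60.3 kcal/mol. With the energies taken from the geometry's own method, the barrier in electronic energy above the separated molecules at B3LYP-D3(BJ)/def2-SVP in the gas phase for the nitro member, -6.8 kcal/mol, is lower than that for the cyano member, -3.0 kcal/mol.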